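`c1ccc(CC[C:4]#[CH:1])cc1.Cl[B:3](Cl)[Cl:7]`

Bonds to track, named off the drawing: C4-B3, C1-Cl7 and B3-Cl7, in `c1ccc(CC[C:4]#[CH:1])cc1.Cl[B:3](Cl)[Cl:7]>>Cl[B:3](Cl)/[C:4](CCc1ccccc1)=[CH:1]\[Cl:7]`. The step drawn here, read from left to right, is a haloboration of an alkyne, boron and the halogen adding to one side over four centres. Notes for later, starting with the partners. The first molecule is a terminal alkyne, and C4-C1 is its triple bond. C1 is the end carbon and carries one hydrogen. C4 is the inner carbon and carries the side chain: two methylene groups in a row, then a phenyl ring. The second molecule is boron trichloride, neutral as drawn, like the alkyne. B3 carries three chlorines and nothing else, and Cl7 is the one of the three that changes partner; the other two have no label. Now the bookkeeping. Two bonds form, C4-B3 and C1-Cl7, and one breaks, B3-Cl7. The drawn order of C4-C1 changes from triple to double. What is new in the product: C4 bears a dichloroboryl group next to its chain, C1 bears Cl7 next to its hydrogen, and Cl7 and B3 stand cis across the double bond. The two barriers are taken from the separated molecules; one level serves throughout, B3LYP-D3(BJ)/def2-SVP, for geometries and harmonic frequencies too; free energies are for ideal gases at 1 atm each, 298.15 K; in this class two molecules meet at the saddle point. Three terms lead from the electronic barrier to the free energy of activation: zero-point energy, thermal enthalpy, and minus the temperature times the entropy, each as a change. This step's barrier goes from 10.2 kcal/mol in electronic energy to 23.0 kcal/mol in free energy: by +12.8 kcal/mol. The entropy term alone comes to +12.6 kcal/mol: at the saddle point two molecules move as one unit, and free motion has turned into vibration. 59 of this class's steps give a median correction of +12.3 kcal/mol; their middle four fifths span +10.4 kcal/mol to +13.9 kcal/mol; the step told here lies inside that range. A margin of 1.9 kcal/mol around the electronic barrier plus 12.3 kcal/mol took in at least four in five of these steps: keep it for a further step. Tried on this step: 10.2 kcal/mol and 12.3 kcal/mol add up to 22.5 kcal/mol; the calculation gives 23.0 kcal/mol: 0.5 kcal/mol off, inside the margin.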